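What actually happens, bond by bond, when this sulfine meets this alkyne?

Let us take it slowly and begin with the drawing, at the reactant end of the path: `Clc1ccc(/[CH:9]=[S+:4]/[O-:8])cc1.OC[C:1]#[CH:5]>>OC[C:1]1=[CH:5][C@H:9](c2ccc(Cl)cc2)[S:4][O:8]1`. On the left stand two molecules. In the first, C9 carries a hydrogen and the chlorophenyl ring and is double-bonded to S4. S4 in turn is bonded to O8, and the drawing gives S4 a formal positive charge and O8 a formal negative one. In the second molecule, C1 and C5 are joined by a triple bond; C1 carries the hydroxymethyl group and C5 carries a hydrogen.

As drawn, from left to right, this step is a 1,3-dipolar cycloaddition of a sulfine (a thiocarbonyl oxide) to an alkyne.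

Now read across the arrow. The product holds a five-membered ring, and going round it we meet C1, C5, C9, S4 and O8, with O8 joined back to C1. Two bonds form: the new bond C9-C5 and the new bond O8-C1. Notice which ends meet: the carbon end of the sulfine, C9, goes to C5, the carbon with the hydrogen, and the oxygen end, O8, goes to C1, the carbon with the hydroxymethyl group. C9-S4 drops to a single bond. The triple bond C5-C1 becomes the double bond of the ring.

That much can be read from the drawing. What it leaves open is how the path runs, and two conventions come in here. Barriers are counted from the complex of the two partners; unless something else is named they are given in electronic energy, in the gas phase, at B3LYP-D3(BJ)/def2-SVP. Bond orders are Wiberg bond orders in the IAO basis and charges are IAO charges.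

Keep your eye on C9-C5 and O8-C1 from here on. Where does the transition state lie? The transition state comes at 34% of the stretch of the path in which the bonds change, and judged by how far the bond changes have come, the transition state is early. The atoms to look at there are C9, C5, O8 and C1: at 34% of the stretch of the path in which the bonds change the electronic energy at B3LYP-D3(BJ)/def2-SVP in the gas phase is 15.6 kcal/mol above the complex of the two partners, with C9-C5 at 2.05 Å (bond order 0.43), O8-C1 at 2.36 Å (0.23).

How high is the barrier? The climb comes out as a barrier of 15.6 kcal/mol in electronic energy above the complex of the two partners at B3LYP-D3(BJ)/def2-SVP in the gas phase. Beside it stands a barrier of 21.9 kcal/mol in electronic energy above the complex of the two partners at ωB97M-V/def2-TZVP//B3LYP-D3(BJ)/def2-SVP in the gas phase.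

Do C9-C5 and O8-C1 change together or one after the other? Along the path O8-C1 lags behind C9-C5. In numbers, C9-C5 is half changed at 38% of the stretch of the path in which the bonds change, and O8-C1 is half changed at 61% of that stretch. And how many stages does the path have? The path has a single stage.

Now take C9-C5 and O8-C1 once more: at 74% of the stretch of the path in which the bonds change the electronic energy at B3LYP-D3(BJ)/def2-SVP in the gas phase is 12.2 kcal/mol below the complex of the two partners, with C9-C5 at 1.58 Å (bond order 0.94), O8-C1 at 1.85 Å (0.70). At 74% of that stretch the path is not yet at its end: the energy there lies 39.4 kcal/mol above the minimum at the product end of the path. The calculation gives a reaction energy in electronic energy between the minima at the two ends of the path at B3LYP-D3(BJ)/def2-SVP in the gas phase that comes to -51.6 kcal/mol. A basis as small as def2-SVP describes oxidised sulfur poorly. B3LYP-D3(BJ)/def2-SVP puts this step's reaction energy too low: on the same geometries ωB97M-V/def2-TZVP gives -46.6 kcal/mol.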